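Student: Which bonds have to be made and broken in `C[C:9](=O)[CH:3]1[N:6]=[C:4]1C>>C[C:9](=O)[C:4]1(C)[N:6]=[CH:3]1`, and what does this step cost?

Tutor: This step is classed by the bonds that change in it: a carbon-carbon bond forms, a carbon-carbon bond breaks, a carbon-nitrogen single bond becomes a double bond and a carbon-nitrogen double bond becomes a single bond; the other members are steps that start from one molecule, taken from two public data sets and computed anew, that share this pattern. For the class it counts which bonds change and which of them share an atom, nothing else in the molecule; no member has more than 10 non-hydrogen atoms.

By label, C9-C4 is the bond to make and C3-C9 the bond to break, and C9 is the atom that changes partners. Now look at the reactant. It is a neutral azirine, a three-membered ring of C3, N6 and C4. C3 is the saturated ring carbon: it carries one hydrogen and an acetyl group. C9 is the carbonyl carbon of that acetyl group; it bears the carbonyl oxygen and a methyl group, and its third bond runs to C3. N6 carries no hydrogen and no substituent, and it has a single bond to C3 and a double bond to C4. C4 is joined to C3 in the ring and carries a methyl group, and with the double bond to N6 its four valences are taken.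

Now read the drawing across the arrow. C9-C4 forms and C3-C9 breaks, which places the acetyl group on the neighbouring ring carbon. In the same step, C3-N6 rises to a double bond and C4-N6 drops to a single bond. The product is an isomer of the reactant with its ring double bond at C3: C3 now bears a lone hydrogen, and C4 is the saturated ring carbon, holding both the acetyl and the methyl group.

Both barriers count from the minimum at the reactant end of the path, at B3LYP-D3(BJ)/def2-SVP, with geometries and harmonic frequencies of that level, as an ideal gas at 298.15 K and 1 atm; in this class one molecule passes through the saddle point. To reach a free energy of activation the electronic barrier is corrected for zero-point energy, for thermal enthalpy and, through minus the temperature times its change, for entropy. This step has an electronic barrier of 70.8 kcal/mol; in free energy it stands at 68.4 kcal/mol: a correction of -2.4 kcal/mol. 139 steps counted for the class: a median correction of -2.2 kcal/mol, four in five between -4.0 kcal/mol and -0.6 kcal/mol; this step's correction lies inside that range. With 2.2 kcal/mol taken off, the electronic barrier met the barrier in free energy within 1.8 kcal/mol in at least four of five counted steps; the same serves for a further step of the class. 70.8 kcal/mol less 2.2 kcal/mol leaves 68.6 kcal/mol; computed: 68.4 kcal/mol; the gap, 0.2 kcal/mol, lies inside the margin.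

How often such an estimate holds was counted on some computed cases of the class; for further cases it may hold less often.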